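`CCOC(=O)[C@H]1[C@H](C)[C@@H:8]2[N:9]=[N:4][C@@:1]1(C)[N:7]=[N:6]2`

C1 carries a methyl group and sits next to the ring carbon that bears the ethyl ester. C8 carries a hydrogen, and its ring neighbour bears the other methyl group. C1 holds N4 and N7, C8 holds N9 and N6, and N9-N4 and N7-N6 are the two azo bridges between them.

Written out, the step is `CCOC(=O)[C@H]1[C@H](C)[C@@H:8]2[N:9]=[N:4][C@@:1]1(C)[N:7]=[N:6]2>>CCOC(=O)[C@H]1[C@H](C)[CH:8]=[N:9][N:4]=[C:1]1C.[N:6]#[N:7]`.

The step drawn here, read from left to right, is a retro-Diels-Alder loss of dinitrogen from the bicyclic adduct of an azine and an alkene.

C1-N7 and N6-C8 break, and N7-N6 departs as dinitrogen. C1-N4 and C8-N9 each rise to a double bond, and N9-N4 drops to a single bond.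

The forecaster pictured a cage with two azo bridges whose lone pairs repel each other. It reasoned that relief from this should begin already in the transition state. The forecaster reasoned that the departing unit should strengthen its own bond early. The forecaster expected a barrier below that for losing dinitrogen from a simple bicycle with one azo bridge. It reasoned that forming dinitrogen and a conjugated azine should outweigh the loss of two carbon-nitrogen single bonds.

For the figures, here the level is ωB97M-V/def2-TZVP//B3LYP-D3(BJ)/def2-SVP in the gas phase, energies are told in electronic energy and a barrier is measured from the reactant at its lowest located minimum, save where something else is named. The calculation finds a barrier of 12.5 kcal/mol in electronic energy above the reactant at its lowest located minimum at ωB97M-V/def2-TZVP//B3LYP-D3(BJ)/def2-SVP in the gas phase. The blind forecast of 27.0 kcal/mol for the barrier in electronic energy above the reactant at its lowest located minimum at ωB97M-V/def2-TZVP//B3LYP-D3(BJ)/def2-SVP in the gas phase was 14.5 kcal/mol too high.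

That figure is one of several for the same saddle point. With zero-point energy the calculation has a barrier of 10.7 kcal/mol in electronic energy with zero-point energy above the reactant at its lowest located minimum at ωB97M-V/def2-TZVP//B3LYP-D3(BJ)/def2-SVP in the gas phase. In enthalpy the step shows a barrier of 10.9 kcal/mol in enthalpy above the reactant at its lowest located minimum at ωB97M-V/def2-TZVP//B3LYP-D3(BJ)/def2-SVP in the gas phase.

The quantity that a rate depends on comes next. Here the step comes to a barrier of 10.4 kcal/mol in free energy (harmonic, 1 M) above the reactant at its lowest located minimum at ωB97M-V/def2-TZVP//B3LYP-D3(BJ)/def2-SVP in the gas phase.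

Next come other levels on the same geometries. With the saddle point and the minima on both sides kept as optimised at B3LYP-D3(BJ)/def2-SVP, the barrier in electronic energy above the reactant at its lowest located minimum in the gas phase comes to 9.5 kcal/mol at B3LYP-D3(BJ)/def2-SVP, 9.2 kcal/mol at B3LYP/6-31G(d), 9.4 kcal/mol at B3LYP-D3(BJ)/6-31G(d), 12.9 kcal/mol at PBE0-D3(BJ)/def2-SVP and 12.5 kcal/mol at ωB97M-V/def2-TZVP. With B3LYP-D3(BJ)/def2-SVP as the reference, PBE0-D3(BJ)/def2-SVP//B3LYP-D3(BJ)/def2-SVP gives a barrier, counted from the reactant at its lowest located minimum, that is 3.4 kcal/mol higher, in electronic energy in the gas phase.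

Solvent comes last. The barrier, counted from the reactant at its lowest located minimum, moves by 0.3 kcal/mol on the way from the gas phase into the SMD (solvation model based on density) continuum model of toluene, at B3LYP-D3(BJ)/def2-SVP, in electronic energy: the two values count as about the same. The barrier, counted from the reactant at its lowest located minimum, moves by 0.5 kcal/mol on the way from the gas phase into the SMD (solvation model based on density) continuum model of acetonitrile, at B3LYP-D3(BJ)/def2-SVP, in electronic energy: the two values count as about the same.

Past the saddle point lie the products. The path ends with a reaction energy that comes to -38.5 kcal/mol in electronic energy between the minima at the two ends of the path at ωB97M-V/def2-TZVP//B3LYP-D3(BJ)/def2-SVP in the gas phase. The products show a reaction energy that comes to -36.7 kcal/mol in electronic energy between the separate, relaxed molecules of the two sides at ωB97M-V/def2-TZVP//B3LYP-D3(BJ)/def2-SVP in the gas phase. The blind forecast of -48.0 kcal/mol for the reaction energy in electronic energy between the separate, relaxed molecules of the two sides at ωB97M-V/def2-TZVP//B3LYP-D3(BJ)/def2-SVP in the gas phase was 11.3 kcal/mol too low.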